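Notes to self on the acyl shift in `N[C:1](=O)[CH2:6]O[CH:4]=[O:9]`. The bonds that change as drawn: C1-O9 forms and C1-C6 breaks. Labelled reaction, so I can find the atoms again: `N[C:1](=O)[CH2:6]O[CH:4]=[O:9]>>N[C:1](=O)[O:9][CH:4]=[O+][CH2-:6]`.

Reading the reactant as drawn: C1 is the amide carbonyl carbon, carrying the amino group and its own carbonyl oxygen. C6 is the methylene carbon next to it, and C6 is also bound to the ester oxygen. That oxygen is bound to C4, the formyl carbon, and O9 is the formyl carbonyl oxygen. The carbamoyl group therefore leaves the methylene carbon and ends up on the formyl oxygen.

Reading the product `[CH2-:6][O+]=[CH:4][O:9][C:1](N)=O` as drawn: O9 now bridges C1 and C4. The old ester oxygen is drawn with a formal positive charge and a double bond to C4. C6 is drawn as a terminal methylene carbon with a formal negative charge, still attached to that oxygen. No atoms leave the molecule; it is an isomerisation to a charge-separated drawing.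

Questions to carry along the path. How long are the two changing bonds near the reactant end, and what does the energy stand at there? Where on the path does the transition state sit? Do the bond changes come in one go or in separate phases? How high is the barrier? And what does the molecule look like when the bond changes are finished?

Conventions, said once so I do not have to repeat them. For energies: unless something else is named, an energy here is an electronic energy at B3LYP-D3(BJ)/def2-SVP in the gas phase, and a barrier is counted from the minimum at the reactant end of the path. For bonding: bond orders are Wiberg bond orders in the IAO basis.

Start of the stretch. What to look at here is the distance from the formyl oxygen to the amide carbon, and the carbon-carbon bond that the carbamoyl group still hangs on. In the calculation, 2% into the stretch of the path in which the bonds change, the electronic energy at B3LYP-D3(BJ)/def2-SVP in the gas phase stands at 17.9 kcal/mol above the minimum at the reactant end of the path; C1-O9 is 2.18 Å long (bond order 0.07), C1-C6 is 1.65 Å long (0.88).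

Next thing to check is where each of the two bonds passes its midpoint of change. For the new bond, C1-O9 is half changed at 61% of the stretch of the path in which the bonds change. For the old one, C1-C6 is half changed at 54% of that stretch. On the overall shape, along the path the bonds change in one stage.

Now the top of the path. On its location, the transition state comes at 71% of the stretch of the path in which the bonds change. In terms of character, judged by how far the bond changes have come, the transition state is late. At that spot the thing to look at is again the pair of distances around C1: 71% into the stretch of the path in which the bonds change, the electronic energy at B3LYP-D3(BJ)/def2-SVP in the gas phase stands at 80.6 kcal/mol above the minimum at the reactant end of the path; C1-O9 is 1.60 Å long (bond order 0.63), C1-C6 is 2.48 Å long (0.21).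

The height itself: the path's own level gives a barrier in electronic energy above the minimum at the reactant end of the path at B3LYP-D3(BJ)/def2-SVP in the gas phase that comes to 80.6 kcal/mol. The single-point refinement on the same geometry yields a barrier in electronic energy above the minimum at the reactant end of the path at ωB97M-V/def2-TZVP//B3LYP-D3(BJ)/def2-SVP in the gas phase that comes to 86.4 kcal/mol.

Last, the product end. What to look at is the separation between C1 and the methylene carbon it has left, the new link from C1 to O9, and where the energy stands once the charge-separated structure is in place: 99% into the stretch of the path in which the bonds change, the electronic energy at B3LYP-D3(BJ)/def2-SVP in the gas phase stands at 72.8 kcal/mol above the minimum at the reactant end of the path; C1-O9 is 1.42 Å long (bond order 0.88), C1-C6 is 2.81 Å long (0.03).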